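`c1c(OC)c2c([c:8]([C:5](=O)[N:10]3[CH2:3][C@@H:7]([N:1]([CH3:6])[CH2:2][CH2:9]3)[CH3:4])cn2CC2CCCCC2)cc1`

The part that moves is the ring C9-C2-N1-C7-C3-N10 in this molecule: `c1c(OC)c2c([c:8]([C:5](=O)[N:10]3[CH2:3][C@@H:7]([N:1]([CH3:6])[CH2:2][CH2:9]3)[CH3:4])cn2CC2CCCCC2)cc1`. No bond forms or breaks: this is a piperazine ring passing out of its chair. The ring holds a pair of nitrogens facing each other across it. N10 is the amide nitrogen, bonded to the carbonyl carbon C5, and C5 joins the indole at C8. N1 is a tertiary amine nitrogen bearing the methyl group C6. Its neighbour C7 bears the methyl group C4 and is a stereocentre. C2, C3 and C9 are plain methylene carbons. The indole carries a methoxy group on its benzene ring and a cyclohexylmethyl group on its nitrogen; both lie several bonds from the ring and stay outside the moving part. The coordinates and energies stem from OrbMol v2, which is a neural network potential. The drawing leaves several things open. Which shape does the ring reach when it opens out of the chair? Does N1, with its methyl group, change its pyramid on the way, or keep it? Does the amide link C5-N10 stay flat while the ring folds beside it? How much energy does the top of the barrier cost, and how much does the new shape keep? The starting point comes first. C6 on N1 is equatorial and C4 on C7 is equatorial in the starting chair. The two minima are a chair and a twist-boat. The potential stands in for ωB97M-V in def2-TZVPD. Along the path, the geometry at the nitrogens answers the middle questions. The sum of the three bond angles at N1 reads 348° at the top of the barrier, against about 335° in the chair and about 340° in the twist-boat. The twist about C5-N10 (zero when flat) measures about 10° at the top of the barrier. Gas-phase electronic energy is meant, counted from the first minimum, where nothing else is named. Leaving the chair, the ring meets a barrier of 11.0 kcal/mol in electronic energy, and the same step carries a barrier of 11.3 kcal/mol in free energy at 298 K, Grimme's treatment of low modes. The path began from a single initial conformer. The step ends 6.1 kcal/mol above its start in electronic energy. In free energy at 298 K, the end minus the start is 6.2 kcal/mol. The twist-boat sits behind a return barrier of 4.9 kcal/mol in electronic energy. Other ways out of this chair, and the other chair, were not computed.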